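What becomes of the barrier of this step between two kinds of calculation, and what do I allow for on a next step like it?

Start with the drawing, `c1ccc([CH:8]=[N+:6]=[N-:1])cc1.FC(F)(F)[C:4]#[CH:3]>>FC(F)(F)[C:4]1=[CH:3][N:1]=[N:6][C@@H:8]1c1ccccc1`: a phenyl ring and one hydrogen sit on C8, the carbon end of the diazo group, a trifluoromethyl group sits on C4 of the alkyne, and the other alkyne carbon, C3, carries one hydrogen.

As drawn, from left to right, this step is a 1,3-dipolar cycloaddition of a diazo compound to an alkyne.

Take the diazo compound atom by atom. C8 is doubly bonded to N6, N6 bears the formal positive charge and is doubly bonded to N1, and N1, the far end of this chain of three atoms, bears the formal negative charge. In the alkyne, C4 and C3 share the triple bond, and both substituents stand directly on these two carbons.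

Now pair the ends. The chain ends in C8 and N1, and the alkyne offers C4 and C3. As drawn, C8 meets C4, the carbon with the trifluoromethyl group, and N1 meets C3, the carbon with the hydrogen. So two bonds form: C8-C4 and N1-C3. C8-N6 drops to a single bond, and the triple bond C4-C3 drops to a double bond. Every atom of both molecules stays in the product.

The product is a five-membered ring of C8, N6, N1, C3 and C4, with no formal charges left. C8 now bears its hydrogen, its phenyl ring, N6 and C4, four different groups, and is drawn with one defined configuration. C3 now bears its hydrogen and N1, and C4 bears its trifluoromethyl group and C8.

Both barriers are electronic energies in the gas phase, counted from the separated molecules, on geometries from B3LYP-D3(BJ)/def2-SVP.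

This step's barrier is 13.9 kcal/mol at B3LYP/def2-SVP and 6.4 kcal/mol at B3LYP-D3(BJ)/def2-SVP: it moves by -7.5 kcal/mol.

Its class, 226 steps computed alike, has a median of -7.9 kcal/mol for that change, with eight of ten from -9.7 kcal/mol to -6.2 kcal/mol: this step lies inside that span.

A next step of this class computed alike: its barrier at B3LYP/def2-SVP plus the class's median, give or take 1.8 kcal/mol, is what to expect at B3LYP-D3(BJ)/def2-SVP: it held in eight of ten or more of these steps.

Tried on this step: 6.0 kcal/mol expected, 6.4 kcal/mol found at B3LYP-D3(BJ)/def2-SVP: off by 0.4 kcal/mol, inside the allowance.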